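`O(c1c(ncc2c(C3=C[CH2:2][N:1]([CH2:4]C3)[C:6]([O:5][CH3:3])=[O:7])coc12)N)[C@@H](c1c(Cl)c(ccc1Cl)F)C`

The part that moves is the methyl carbamate on N1, the nitrogen of the six-membered ring, and its hinge is C6-N1. Here is the whole molecule: `O(c1c(ncc2c(C3=C[CH2:2][N:1]([CH2:4]C3)[C:6]([O:5][CH3:3])=[O:7])coc12)N)[C@@H](c1c(Cl)c(ccc1Cl)F)C`

What happens here is a rotation around the carbon-nitrogen bond of a carbamate. On C6 sit the carbonyl oxygen O7 and the methoxy oxygen O5, and on N1 sit the ring methylenes C2 and C4. The ring's alkene carbon is tied to a fused furan and pyridine, and a halogenated phenyl group lies further out on an ether arm. The source of both geometries and energies is a neural network potential, OrbMol v2.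

Looking only at the drawing, the forecaster reasoned that N1 gave its lone pair to the carbonyl, which lent C6-N1 partial double character that the motion had to break. O5 fed the same carbonyl and competed with N1, so the forecaster put the barrier below that of a simple amide, in the range usual for gas-phase carbamates on dialkyl nitrogens. The two ends looked like almost equal rotamers, differing only in whether the allylic C2 or the plain C4 lay beside O7, and a nearly symmetric profile followed from that. The furopyridine and the halogenated phenyl group sat too far away to matter, and the ring tied back both substituents on N1, which kept sterics modest. At the saddle the forecaster pictured N1 going pyramidal and its lone pair leaving the overlap with the carbonyl, with C6-N1 stretching toward a single bond. Of the two possible saddles, the forecaster favoured the one with the lone pair on the side of O5. C6-O7 was thought to tighten a little there.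

Numbers mean gas-phase electronic energy, measured from the first minimum. The computation shows a saddle point 14.3 kcal/mol above the start. The path was followed from a single starting conformer. For the barrier the forecast was 15.5 kcal/mol, 1.2 kcal/mol too high. The end lies at 0.0 kcal/mol against the start, which counts as level. In the first minimum C2 stands on the side of O7, and in the second minimum C4 does.

Now the geometry along the path. The torsion angle O7-C6-N1-C2 passes from about 0° through 63° in the transition state to about 175°. The torsion angle O7-C6-N1-C4 is about 180° in the first minimum, -60° at the saddle and about 5° in the second minimum. C6-N1 is 1.42 Å at the transition state, against 1.36 Å in the first minimum and 1.36 Å in the second minimum. On the axis at the transition state the forecaster said 1.44 Å, which is 0.02 Å too long. At the saddle point the angle sum at N1 comes to about 330°; it is 360° in the first minimum and 359° in the second minimum. At the transition state C2 and C4 straddle the carbonyl plane and lean toward O7. C6-O7 runs from 1.21 Å through 1.20 Å at the saddle point to 1.21 Å. At the transition state C6-O5 comes to 1.33 Å; it is 1.35 Å in the first minimum and 1.35 Å in the second minimum. The potential was trained to match ωB97M-V in def2-TZVPD. The twist about O5-C6 (zero when flat) stays at about 0° throughout. Only one of the two paths over the top was computed.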